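Two bonds have to be made in `C=CC[N:7]=[N+:4]=[N-:2].CC(=O)[C:9]#[CH:1]>>C=CC[n:7]1[n:4][n:2][c:9](C(C)=O)[cH:1]1`: N7-C1 and N2-C9. N7 is the azide nitrogen that carries the allyl group, N2 is the terminal nitrogen of the azide, C1 is the alkyne carbon that carries hydrogen, and C9 is the alkyne carbon that carries the acetyl group. No bond is drawn as breaking: N7-N4, N4-N2 and C1-C9 stand in the five-membered ring of the product, and the allyl double bond is untouched.

As drawn, from left to right, this step is a 1,3-dipolar cycloaddition of an azide to an alkyne.

The saddle point of this step and the minima on both sides were optimised at B3LYP-D3(BJ)/def2-SVP in the gas phase, and every other level named below is a single point on those structures. Two questions are open. How high is the barrier at each level, and how large is the reaction energy? How far does each barrier stand from the one at the level of the geometry?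

Energies are given in electronic energy at B3LYP-D3(BJ)/def2-SVP in the gas phase and a barrier is counted from the separated molecules, unless something else is named. The optimised structures give a 9.5 kcal/mol barrier at B3LYP-D3(BJ)/def2-SVP in the gas phase, in electronic energy, above the separated molecules. Across the whole step the calculation finds a reaction energy of -81.9 kcal/mol at B3LYP-D3(BJ)/def2-SVP in the gas phase, in electronic energy, between the separate, relaxed molecules of the two sides.

The single points begin with B3LYP/6-31G(d), which carries no dispersion correction. It yields a 15.8 kcal/mol barrier at B3LYP/6-31G(d)//B3LYP-D3(BJ)/def2-SVP in the gas phase, in electronic energy, above the separated molecules. Between the two ends of the path lies a reaction energy of -77.4 kcal/mol at B3LYP/6-31G(d)//B3LYP-D3(BJ)/def2-SVP in the gas phase, in electronic energy, between the separate, relaxed molecules of the two sides. Put as a shift, with B3LYP-D3(BJ)/def2-SVP as the reference, B3LYP/6-31G(d)//B3LYP-D3(BJ)/def2-SVP gives a barrier, counted from the separated molecules, that is 6.3 kcal/mol higher, in electronic energy in the gas phase.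

The next level, B3LYP-D3(BJ)/6-31G(d), keeps that basis set and carries the dispersion correction. Its single point comes with a 9.2 kcal/mol barrier at B3LYP-D3(BJ)/6-31G(d)//B3LYP-D3(BJ)/def2-SVP in the gas phase, in electronic energy, above the separated molecules. For the step as a whole there is a reaction energy of -82.7 kcal/mol at B3LYP-D3(BJ)/6-31G(d)//B3LYP-D3(BJ)/def2-SVP in the gas phase, in electronic energy, between the separate, relaxed molecules of the two sides. Put the same way, with B3LYP-D3(BJ)/def2-SVP as the reference, B3LYP-D3(BJ)/6-31G(d)//B3LYP-D3(BJ)/def2-SVP moves the barrier, counted from the separated molecules, by no more than 0.3 kcal/mol, in electronic energy in the gas phase: the two values count as about the same.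

Now the basis set changes, while functional and dispersion correction stay those of the geometry's own level: the single point is B3LYP-D3(BJ)/def2-TZVP. Here the saddle point stands at a 13.6 kcal/mol barrier at B3LYP-D3(BJ)/def2-TZVP//B3LYP-D3(BJ)/def2-SVP in the gas phase, in electronic energy, above the separated molecules. The two ends of the path are separated by a reaction energy of -73.5 kcal/mol at B3LYP-D3(BJ)/def2-TZVP//B3LYP-D3(BJ)/def2-SVP in the gas phase, in electronic energy, between the separate, relaxed molecules of the two sides. As a shift, with B3LYP-D3(BJ)/def2-SVP as the reference, B3LYP-D3(BJ)/def2-TZVP//B3LYP-D3(BJ)/def2-SVP gives a barrier, counted from the separated molecules, that is 4.1 kcal/mol higher, in electronic energy in the gas phase.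

Two further functionals remain, each with its own basis set. The first of them delivers a 13.3 kcal/mol barrier at M06-2X/6-31G(d)//B3LYP-D3(BJ)/def2-SVP in the gas phase, in electronic energy, above the separated molecules. For the whole step it delivers a reaction energy of -87.2 kcal/mol at M06-2X/6-31G(d)//B3LYP-D3(BJ)/def2-SVP in the gas phase, in electronic energy, between the separate, relaxed molecules of the two sides. In terms of the shift, with B3LYP-D3(BJ)/def2-SVP as the reference, M06-2X/6-31G(d)//B3LYP-D3(BJ)/def2-SVP gives a barrier, counted from the separated molecules, that is 3.8 kcal/mol higher, in electronic energy in the gas phase.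

The last single point comes with a 17.4 kcal/mol barrier at ωB97X-D/def2-TZVP//B3LYP-D3(BJ)/def2-SVP in the gas phase, in electronic energy, above the separated molecules. The two ends of the path stand at a reaction energy of -80.5 kcal/mol at ωB97X-D/def2-TZVP//B3LYP-D3(BJ)/def2-SVP in the gas phase, in electronic energy, between the separate, relaxed molecules of the two sides. Its shift closes the series: with B3LYP-D3(BJ)/def2-SVP as the reference, ωB97X-D/def2-TZVP//B3LYP-D3(BJ)/def2-SVP gives a barrier, counted from the separated molecules, that is 7.9 kcal/mol higher, in electronic energy in the gas phase.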